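`Fc1c(F)c(F)c(/[CH:8]=[O+:6]/[BH3-:9])c(F)c1F`

Which bonds have to be made and which broken among the named atoms H9, C8 and B9 in `Fc1c(F)c(F)c(/[CH:8]=[O+:6]/[BH3-:9])c(F)c1F>>Fc1c(F)c(F)c([CH2:8][O:6][BH2:9])c(F)c1F`?

The step drawn here, read from left to right, is a hydride shift from boron to carbon in the Lewis adduct of a borane and a carbonyl compound.

H9-C8 is the new bond on the product side, and B9-H9 is the bond that is gone.

What stands on each side? The left side is one molecule, the adduct of pentafluorobenzaldehyde with borane: its carbonyl oxygen O6 is bound to the boron B9, which carries three hydrogens, H9 among them. The right side is one molecule too, a neutral alkoxyborane: O6 joins a pentafluorobenzyl group to B9, which keeps two hydrogens.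

What does the drawing show at the carbonyl carbon? On the left C8 is double-bonded to O6 and carries one hydrogen. On the right it carries two, H9 being the new one, and C8-O6 drops to a single bond.

Where are the formal charges? The left structure is drawn with a positive charge on O6 and a negative charge on B9. The right structure is drawn with neither, and both sides are neutral overall.

What else is attached at C8? A benzene ring with five fluorine atoms, one on each ring carbon except the one bound to C8.

Both reaction energies are taken between the reactant and the product, each at its lowest located minimum, the reactant side's energy being taken off the product side's; energies, geometries and harmonic frequencies alike come from B3LYP-D3(BJ)/def2-SVP, gas phase; throughout this class one molecule becomes another; 298.15 K, every species an ideal gas at 1 atm. The correction of this step is +2.4 kcal/mol: its reaction energy is -38.6 kcal/mol in electronic energy and -36.2 kcal/mol in free energy. By itself the entropy term is +0.1 kcal/mol: no molecule is gained or lost, so little free motion is traded for vibration or back; zero-point energy and thermal enthalpy make up the other +2.3 kcal/mol of the correction. Leaving the class aside and counting all 14,077 computed steps in which one molecule becomes another, none larger than 26 non-hydrogen atoms, the middle one of the corrections is 0.0 kcal/mol; four in five stay between -1.7 kcal/mol and +2.8 kcal/mol; where no class is known, nothing is added to the electronic reaction energy; keep a margin of 2.8 kcal/mol. In this class by itself 253 steps are counted: a median correction of +2.8 kcal/mol, with four in five from +1.7 kcal/mol to +3.7 kcal/mol; this step's own correction lies inside that range. The reaction energy in free energy of a further step of this class is estimated by its electronic reaction energy plus 2.8 kcal/mol, the margin being 1.1 kcal/mol, as far as that range reaches from the median; neither margin says how accurate a reaction energy is at this level: each measures the spread of the correction. On this step the coarser rule adds nothing: -38.6 kcal/mol against -36.2 kcal/mol computed, 2.4 kcal/mol apart, inside the coarser rule's margin of 2.8 kcal/mol. With the class known, -38.6 kcal/mol plus 2.8 kcal/mol comes to -35.8 kcal/mol, which leaves 0.4 kcal/mol to the computed -36.2 kcal/mol, inside the class's margin of 1.1 kcal/mol; on this step the class's rule is the closer of the two.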